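How far have the sulfur and the hydrogen each travelled toward the triple bond when this step reaches its saddle point? The reaction as drawn is `C[C:4]#[CH:8].c1cc([S:1][OH:5])ccn1>>C/[CH:4]=[CH:8]/[S@:1](c1ccncc1)=[O:5]`. The step drawn here, read from left to right, is a syn addition of a sulfenic acid to an alkyne over five centres, giving the vinyl sulfoxide. Partner A is `[CH:8]#[C:4]C`, which bears C4 and C8, and partner B is `[OH:5][S:1]c1ccncc1`, which bears S1, O5 and H5.

The drawing settles the bookkeeping. C8 is the alkyne end that bears hydrogen, and C4 is the end that bears the methyl group. S1 is bonded to a pyridine ring and to O5, and O5 bears H5. Two bonds form, C4-H5 and C8-S1, and one breaks, O5-H5; the C4-C8 triple bond ends as a double bond, and so does the S1-O5 single bond. What stays open is the timing. Does H5 pass from O5 to C4 in one motion, and where does the attachment of S1 stand against that motion? Which partner gives electrons, and what does each partner pay to reach the required shape?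

The optimised transition state has lengths of 1.40 Å for C4-H5 and 2.38 Å for C8-S1 and 1.21 Å for O5-H5 at the transition state. The ends of the path carry O5-H5 at 0.98 Å at the reactant end of the path, C4-H5 at 1.10 Å at the product end of the path and C8-S1 at 1.82 Å. For the progress of each bond, note that charges are IAO charges and bond orders are Wiberg bond orders in the IAO basis, at B3LYP-D3(BJ)/def2-SVP. In these terms, C4-H5 has made 41% of its change in bond order at the transition state, C8-S1 has made 43% of its change in bond order, and O5-H5 has made 42% of its change in bond order. For the transfer of H5, along the path O5-H5 and C4-H5 change together. Where does this saddle point lie between the two ends? This is a central transition state, and the path runs in one stage. The three bond changes are described by a synchronicity of 0.99 at the transition state.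

Now the direction of electron flow. Partner B has given up 0.11 e of charge at the transition state, and partner A has taken up 0.11 e of charge at the transition state. Energies enter from here on, and the setting, unless another is named: electronic energy, B3LYP-D3(BJ)/def2-TZVP//B3LYP-D3(BJ)/def2-SVP, the gas phase, with a barrier measured from the complex of the two partners. On the orbital side, the gap from the HOMO of partner A to the LUMO of partner B at B3LYP-D3(BJ)/def2-SVP, 6.3 eV, is smaller than the gap from the HOMO of partner B to the LUMO of partner A at B3LYP-D3(BJ)/def2-SVP, 7.8 eV.

What does the shaping of each partner cost? The electronic distortion energy of partner B at B3LYP-D3(BJ)/def2-SVP in the gas phase, 24.1 kcal/mol, is larger than that of partner A, 18.2 kcal/mol. Opposite this cost stands an electronic interaction energy of -30.0 kcal/mol between the two distorted partners at the transition state at B3LYP-D3(BJ)/def2-SVP in the gas phase.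

How high is the climb from the complex? The calculation gives a barrier of 20.5 kcal/mol at B3LYP-D3(BJ)/def2-TZVP//B3LYP-D3(BJ)/def2-SVP in the gas phase, in electronic energy, above the complex of the two partners. The step closes with a -20.7 kcal/mol reaction energy at B3LYP-D3(BJ)/def2-TZVP//B3LYP-D3(BJ)/def2-SVP in the gas phase, in electronic energy, between the minima at the two ends of the path.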